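I start with the drawing: `C(=C1/OCc2c1cccc2)/c1c2ncn(c2n[c:1]([Cl:5])n1)Cc1ccc(OC)cc1.C1C[NH:3]CC1>>c1(Cn2c3c(nc2)c(/C=C2\OCc4ccccc24)n[c:1]([NH+:3]2CCCC2)n3)ccc(cc1)OC.[Cl-:5]`. C1 is a ring carbon. It carries Cl5, and a ring nitrogen stands on each side of it. A benzyl group with a methoxy group stands on a nitrogen of the fused five-membered ring. The pyrrolidine is a five-membered ring. N3 is its nitrogen and bears one hydrogen. In the product, N3 carries a positive formal charge and Cl5 stands alone as an anion. C1-N3 forms. C1-Cl5 breaks.

The drawing shows an attack by a neutral amine on a heteroaryl carbon that carries chlorine.

I have one saddle point to think about. How high is it? Which number do I call the barrier? How far apart do two kinds of energy put it? How far apart do two zeros put it?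

I fix my terms now: the scale is gas-phase electronic energy, from the separated molecules, save where noted. The energies and coordinates were taken from OrbMol v2 (a neural network potential).

I begin with the bare electronic energy. For this step I write down a 12.6 kcal/mol barrier in electronic energy above the isolated molecules. The path started from one starting conformer.

Now I turn to the free energy. In the treatment of low modes after Grimme, the entropy of each vibration lies between that of a harmonic oscillator and that of a free rotor, and the softer the vibration, the closer to the rotor, while zero-point energy and enthalpy stay harmonic. For the same saddle point I write down a 28.0 kcal/mol barrier in free energy (298 K and 1 atm, low modes treated after Grimme) above the separate molecules. Free energy instead of electronic energy raises the barrier measured from the separated molecules by 15.4 kcal/mol.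

Now the zero. I have two partners here, the substrate and the pyrrolidine. From where do I count? The second count gives a 23.3 kcal/mol barrier in electronic energy above the partners' complex. Counting from the partners' complex instead of the separated molecules adds 10.7 kcal/mol to the electronic barrier. What does the free energy give in that count? I note a 24.7 kcal/mol barrier in free energy above the partners' complex.

Where does the step lead? This step has a -14.8 kcal/mol reaction energy in electronic energy from one end of the path to the other, the products lying together as an ion pair (from the complex, not from the isolated molecules). The potential was built to copy ωB97M-V in def2-TZVPD. The energy of the saddle point was lowered by three tenths of a kcal/mol, a shift fitted to DFT on related steps.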